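The reactant `[H]/N=[C:4]1/[CH2:7][CH2:1][C:5]1=O` is a ring of four carbon atoms. C5 carries a carbonyl oxygen, and its neighbour C4 carries an imine nitrogen that bears a hydrogen. The other two ring members, C1 and C7, are methylene groups: C1 is joined to C5, and C7 is joined to C4. The products are `[CH2:1]=[C:5]=O`, made of C5 and C1, and `[CH2:7]=[C:4]=N`, made of C4 and C7. Two opposite ring bonds must therefore go. C1-C7 between the methylene groups breaks, and C5-C4 between the two carbons that carry the heteroatoms breaks. In each fragment the ring bond that stays, C1-C5 in one and C7-C4 in the other, rises to a double bond. At the saddle point the reacting atoms form a ring of four atoms.

From the structures alone, the forecaster reasoned that an even cleavage of two bonds in such a ring would be electronically disfavoured. It reasoned that stretching C1-C7 would leave the developing character at C1 next to the carbonyl group and that at C7 next to the imine carbon, where it could spread into the adjacent double bonds. Cleavage of C5-C4 would, the forecaster argued, place that character on the carbonyl and imine carbons themselves, where the heteroatom double bonds should offer nothing. The forecaster judged C1-C7 to be the weaker bond as well, and it expected C1-C7 to change before C5-C4. The second bond was expected to give way in a separate stage, so that the path would run in two stages over one saddle point. The transition state should be central. The forecaster thought the products would ease the cost, but it expected the cleavage to remain expensive.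

Two conventions are needed to follow the path: by bond order is meant the Wiberg bond order in the IAO basis, by charge the IAO charge, and unless something else is named, an energy here is an electronic energy at B3LYP-D3(BJ)/def2-SVP in the gas phase, and a barrier is counted from the minimum at the reactant end of the path. On the climb the thing to look at is the distance between the two methylene carbons, set against the bond between C5 and C4: at 25% of the stretch of the path in which the bonds change the electronic energy at B3LYP-D3(BJ)/def2-SVP in the gas phase is 47.4 kcal/mol above the minimum at the reactant end of the path, with C1-C7 at 2.22 Å (bond order 0.77), C5-C4 at 1.51 Å (0.91). The top of the path is then located in the same terms, and the transition state comes at 56% of the stretch of the path in which the bonds change. Regarding its position, the blind forecast that the transition state would be central holds: judged by how far the bond changes have come, the transition state is central. The same two bonds are inspected once more on the product side of the summit, where at 75% of the stretch of the path in which the bonds change the electronic energy at B3LYP-D3(BJ)/def2-SVP in the gas phase is 56.1 kcal/mol above the minimum at the reactant end of the path, with C1-C7 at 2.65 Å (bond order 0.09), C5-C4 at 1.93 Å (0.32). As for the sequence, the blind forecast that C1-C7 would change before C5-C4 along the path holds: along the path C1-C7 changes before C5-C4. The forecast that the path would run in two stages does not hold: the path has a single stage. What remains is the height of the summit, for which the calculation gives a barrier of 62.7 kcal/mol in electronic energy above the minimum at the reactant end of the path at B3LYP-D3(BJ)/def2-SVP in the gas phase. Single-point energies on the same geometries yield a barrier of 68.9 kcal/mol in electronic energy above the minimum at the reactant end of the path at ωB97M-V/def2-TZVP//B3LYP-D3(BJ)/def2-SVP in the gas phase. On the height, the blind forecast of 45.0 kcal/mol for the barrier in electronic energy above the minimum at the reactant end of the path at B3LYP-D3(BJ)/def2-SVP in the gas phase lies 17.7 kcal/mol under the calculated value.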